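Here is the drawing: `c1ccc(cc1)Cn1nnc(C(Nc2ccc(cc2)[C:7]#[CH:6])=O)c1.c1c(F)ccc(C[N:3]=[N+:4]=[N-:1])c1>>c1(C[n:3]2[c:7](-c3ccc(NC(c4nnn(c4)Cc4ccccc4)=O)cc3)[cH:6][n:1][n:4]2)ccc(F)cc1`. In the substrate, C7 carries the benzene ring that leads through the amide nitrogen to the rest of the molecule, and C6 carries only a hydrogen. Past the amide sits a benzyl-substituted triazole ring, and the drawing leaves it unchanged. In the fluorobenzyl azide, N3 carries the fluorobenzyl group, N4 is the central nitrogen and N1 is the terminal nitrogen, with nothing else on it.

As drawn, the step is a cycloaddition of an azide to a terminal alkyne that gives the 1,5-triazole. C6-N1 and C7-N3 are the two bonds that form. The substituted carbon C7 meets the substituted nitrogen N3, so the ring carbon and the fluorobenzyl group end up on neighbouring atoms. The new ring in the product is five-membered. In the reactants, C6-C7 is drawn as a triple bond, and N3-N4 and N4-N1 as double bonds. Both energies and geometries stem from OrbMol v2, which is a neural network potential. The potential imitates ωB97M-V/def2-TZVPD. A small network taught on similar steps at the potential's target DFT level corrected geometries and energies alike.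

Which of the two new bonds is the shorter at the transition state? C7-N3 in the transition state, 2.22 Å, is longer than C6-N1, 2.04 Å. For comparison, the product has C6-N1 of length 1.36 Å at the product end and a C7-N3 distance of 1.36 Å at the end of the path.

Now the bonding: charges and Wiberg bond orders come from GFN2-xTB. How much bond is there between the partners at the transition state, and what remains of the drawn multiple bonds? The calculation finds a C6-N1 bond order of 0.34 at the saddle and a C7-N3 bond order of 0.22. The three multiple bonds show a C6-C7 bond order of 2.50, an N3-N4 bond order of 1.48 and an N4-N1 bond order of 2.01.

Which partner gives up charge? The substrate has given up electron density at the saddle point, and the fluorobenzyl azide has taken up electron density at the transition state.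

Now the energy: barriers count from the complex of the two partners, as gas-phase electronic energy. How high is the climb? The computation gives a barrier that comes to 26.5 kcal/mol. And the product side? For the whole step the computed figure is a reaction energy that comes to -65.5 kcal/mol, between the minima at either end. A single conformer and arrangement of the partners was followed, and a lower one may exist.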